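Which groups sit on or next to the reacting atoms of `CN(C)C(=O)[C:7]1=[CH:4][CH2:1]N(C)[CH2:9]1>>CN(C)C(=O)[c:7]1[cH:4][cH:1]n(C)[cH:9]1.[H][H]`? The reactant `CN1[CH2:1][CH:4]=[C:7](C(=O)N(C)C)[CH2:9]1` has a ring of four carbons and one nitrogen. C1 and C9 are the two methylene carbons of that ring. Both are bonded to the ring nitrogen, which bears a methyl group. C7 carries a dimethylamide group, attached through its carbonyl carbon. C7 is joined to C9 on one side and, by the one double bond of the ring, to C4 on the other. C4 bears one hydrogen and is bonded to C1. So C9 stands next to the carbon with the amide group, and C1 stands next to the carbon that bears only hydrogen.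

As drawn, from left to right, this step is a loss of dihydrogen from a five-membered ring (a 1,4-elimination across the ring).

Which atoms give up the two hydrogens? H1 comes from C1 and H9 comes from C9, one from each methylene carbon, and each of these carbons keeps its other hydrogen. The bond H1-C1 breaks, the bond C9-H9 breaks, and the new bond H1-H9 forms. The bonds of the ring nitrogen and those of the amide group stand on neither side of this change.

What does the ring become? C1-C4 rises to a double bond, C7-C9 rises to a double bond, and C4-C7 drops to a single bond. The product `CN(C)C(=O)[c:7]1[cH:4][cH:1]n(C)[cH:9]1` is a pyrrole, in which C1, C4 and C9 each bear one hydrogen and C7 bears the dimethylamide group. Beside it stands `[H][H]`, the molecule made of H1 and H9.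

Electronic energies in the gas phase, barriers from the reactant at its lowest located minimum; both levels on geometries from B3LYP-D3(BJ)/def2-SVP. From B3LYP-D3(BJ)/def2-SVP to B3LYP-D3(BJ)/def2-TZVP this step's barrier goes from 44.7 kcal/mol to 45.7 kcal/mol: by +1.0 kcal/mol. That move has a median of +0.9 kcal/mol in its class (149 steps computed alike) and runs from +0.3 kcal/mol to +1.7 kcal/mol in eight of ten: this step lies inside that span. What to allow for on a next step of this class computed alike: 0.8 kcal/mol around the barrier at B3LYP-D3(BJ)/def2-SVP with the class's median added, as in eight of ten or more of these steps. On this step itself 44.7 kcal/mol with the median added gives 45.6 kcal/mol, 0.1 kcal/mol from the 45.7 kcal/mol at B3LYP-D3(BJ)/def2-TZVP: within that allowance.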